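`O=[c:1]1[o:9][c:8](-c2ccc(-c3ccc(F)cc3)s2)[n:2][s:5]1`

How high is the barrier for this step, and how much does the number differ from level to level?

Start with the drawing, and with what sits on the atoms that react. C8 carries a thiophene ring, and that ring bears a fluorophenyl group on the other carbon next to its sulfur. C8 is also part of a five-membered ring, where it is bonded to O9 and N2. N2 is bonded to S5, S5 to C1, and C1 to O9, which closes the ring. C1 also carries a carbonyl oxygen. Here is the step: `O=[c:1]1[o:9][c:8](-c2ccc(-c3ccc(F)cc3)s2)[n:2][s:5]1>>O=[C:1]=[O:9].Fc1ccc(-c2ccc([C:8]#[N+:2][S-:5])s2)cc1`. The step drawn here, read from left to right, is a loss of carbon dioxide from a 1,3,4-oxathiazol-2-one to a nitrile sulfide.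

Reading across the arrow, two bonds break, C8-O9 and S5-C1. C1 and O9 leave with the carbonyl oxygen as carbon dioxide. C8, N2 and S5 stay joined as a chain, with a positive formal charge on N2 and a negative one on S5, and the thiophene ring stays on C8.

Now to your question. The calculation located the saddle point and the minima on both sides at B3LYP-D3(BJ)/def2-SVP in the gas phase. Those geometries were then kept, and each other level here is a single-point energy on them. Two other levels come in, B3LYP/6-31G(d) and B3LYP-D3(BJ)/6-31G(d). What does going from the geometry's own level to each of them do to the barrier? And how high is the barrier at each level?

For all that comes now, energies are given in electronic energy at B3LYP-D3(BJ)/def2-SVP in the gas phase, unless something else is named, and a barrier is counted from the reactant at its lowest located minimum.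

Take the two other levels in turn. Set against B3LYP-D3(BJ)/def2-SVP, B3LYP/6-31G(d)//B3LYP-D3(BJ)/def2-SVP moves the barrier, counted from the reactant at its lowest located minimum, by 0.9 kcal/mol, which counts as about the same, both in electronic energy in the gas phase. Next in line, set against B3LYP-D3(BJ)/def2-SVP, B3LYP-D3(BJ)/6-31G(d)//B3LYP-D3(BJ)/def2-SVP moves the barrier, counted from the reactant at its lowest located minimum, by 0.7 kcal/mol, which counts as about the same, both in electronic energy in the gas phase.

With the shifts in hand, we can turn to the barriers themselves, beginning with the geometry's own level. The climb to the saddle point comes out as a barrier of 33.8 kcal/mol in electronic energy above the reactant at its lowest located minimum at B3LYP-D3(BJ)/def2-SVP in the gas phase. The first single point gives a barrier of 34.7 kcal/mol in electronic energy above the reactant at its lowest located minimum at B3LYP/6-31G(d)//B3LYP-D3(BJ)/def2-SVP in the gas phase. The second single point gives a barrier of 34.5 kcal/mol in electronic energy above the reactant at its lowest located minimum at B3LYP-D3(BJ)/6-31G(d)//B3LYP-D3(BJ)/def2-SVP in the gas phase.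

What lies between the ring on the left and the two separate products on the right? The step has a 13.3 kcal/mol reaction energy in electronic energy between the separate, relaxed molecules of the two sides at B3LYP-D3(BJ)/def2-SVP in the gas phase. The first single point gives a 9.6 kcal/mol reaction energy in electronic energy between the separate, relaxed molecules of the two sides at B3LYP/6-31G(d)//B3LYP-D3(BJ)/def2-SVP in the gas phase. The second single point gives a 14.4 kcal/mol reaction energy in electronic energy between the separate, relaxed molecules of the two sides at B3LYP-D3(BJ)/6-31G(d)//B3LYP-D3(BJ)/def2-SVP in the gas phase. Outside that comparison, ωB97M-V/def2-TZVP, which benchmarks usually find more accurate, gives this step a barrier of 42.1 kcal/mol on the same geometries. ωB97M-V/def2-TZVP also gives this step a reaction energy of +22.2 kcal/mol, though it may overshoot there.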